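I read the drawing before anything else. The reactant is `C[CH:1]([CH:7]=O)[CH2:8][CH2:5]O`. C1 carries a methyl group, the aldehyde carbon C7 and the methylene C8. C8 is bonded to C5, and C5 bears the hydroxyl group. The same molecule with the other set of labels is `CC(C[CH2:5][OH:3])[CH:7]=[O:9]`. There the hydroxyl oxygen is O3 and the carbonyl oxygen is O9.

Now the fork. I take channel 2 as `C[CH:1]([CH:7]=O)[CH2:8][CH2:5]O>>C[CH:1]=[CH2:8].O=[CH:7][CH2:5]O`. C5-C7 forms. C1-C7 breaks. C5-C8 breaks. C1-C8 rises to a double bond. The products are `C=CC` and `O=CCO`. The reacting atoms at the transition state form a ring of four atoms, all of them carbon.

Channel 1 is `CC(C[CH2:5][OH:3])[CH:7]=[O:9]>>CC1C[CH2:5][O:9][CH:7]1[OH:3]`. C7-O3 forms. C5-O9 forms. C5-O3 breaks. C7-O9 drops to a single bond. The product `CC1CCOC1O` is one molecule, drawn with a five-membered ring that holds one oxygen. The reacting atoms at this transition state also form a ring of four atoms, two carbons and two oxygens.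

What would one expect with no numbers at hand? The forecaster reasoned that channel 1 swaps one oxygen for another at a saturated carbon while the carbonyl carbon takes up the departing oxygen. It reasoned that the bond made at the carbonyl carbon should repay part of what the broken carbon-oxygen bond demands. For channel 2 the forecaster argued that two carbon-carbon bonds would have to give at once with no lone pair placed to help, though that last premise is probably mistaken, since the hydroxyl oxygen has lone pairs next to the breaking C5-C8 bond. The forecaster expected that channel 1 would have the lower barrier.

I fix the conventions: the level is B3LYP-D3/TZVP in the gas phase and the energies are given in electronic energy, unless something else is named; a barrier is counted from the reactant as the data set optimised it on its own. The energies are the RGD1 data set's own, at B3LYP-D3/TZVP; the set assigned each saddle point to its reaction with a trained classifier and reports no path followed from any of them at a DFT level; bond orders and charges are ours, at B3LYP-D3(BJ)/def2-SVP on the data set's geometries. On which channel comes out below the other: the blind forecast that channel 1 would have the lower barrier holds: the barrier in electronic energy at B3LYP-D3/TZVP in the gas phase (above the reactant as the data set optimised it on its own) on channel 1, 64.8 kcal/mol, is lower than that on channel 2, 88.6 kcal/mol. As for the size of the gap, the blind forecast of 15.0 kcal/mol for the gap by which channel 1 would lie below the other, both barriers taken in electronic energy at B3LYP-D3/TZVP in the gas phase (above the reactant as the data set optimised it on its own), came out 8.8 kcal/mol too small.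

I commit to the verdict of the calculation: channel 1 has the lower barrier of the two channels told here. Between the two, the barrier in electronic energy at B3LYP-D3/TZVP in the gas phase (above the reactant as the data set optimised it on its own) of channel 2 lies 23.8 kcal/mol above that of channel 1.

Next the two sides of each step. The reaction energy in electronic energy at B3LYP-D3/TZVP in the gas phase (between the molecules of the two sides, each as the data set optimised it on its own) on channel 2, 22.1 kcal/mol, is higher than that on channel 1, -3.9 kcal/mol.

Now I look inside the saddle points. A definition is needed here: by bond order is meant the Wiberg bond order in the IAO basis, by charge the IAO charge, at B3LYP-D3(BJ)/def2-SVP on the data set's geometries. For channel 2, the three forming and breaking bonds have made 53% of their change in bond order on average at the transition state of channel 2, and the transition state of channel 2 is central. Among its bonds, at the transition state of channel 2, C5-C7 is less advanced than C5-C8, and at the transition state of channel 2, C5-C8 is further along than C1-C7.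

I turn to channel 1. Here the three forming and breaking bonds have made 62% of their change in bond order on average at the transition state of channel 1, and the transition state of channel 1 is late. Bond by bond, at the transition state of channel 1, C7-O3 is further along than C5-O9, and C5-O3 is further along than C5-O9 at the transition state of channel 1.

How evenly do the bonds share the change? The synchronicity at the transition state of channel 1, 0.78, and that at the transition state of channel 2, 0.79, are about the same.

One of the atoms that react in both channels is C7. I set its two charges side by side: the charge on C7 at the transition state of channel 2, 0.21 e, is more negative than that at the transition state of channel 1, 0.29 e. Its ring neighbours in channel 1 are O9 with a charge of -0.61 e at the transition state of channel 1 and O3 with a charge of -0.51 e. Does the charge on C7 go along with the barrier here? In this pair the lower barrier in electronic energy at B3LYP-D3/TZVP in the gas phase goes with the more positive charge on C7 at the transition state.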